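What does this step cost: `C(c1s[c:1](C)[cH:8]c1)(=O)Nc1c(C(N)=O)c2CCOCc2s1.[CH3:3]>>c12c(CCOC2)c(c(s1)NC(C1=C[C@H:8]([CH3:3])[C:1](C)S1)=O)C(N)=O`?

The drawing shows an addition of a small carbon radical to a carbon of a five-membered aromatic ring.

Which bonds have to change? The methyl radical brings C3, and the new bond C8-C3 forms. No bond breaks in the drawing. Inside the ring, C1-C8 drops to a single bond.

Which groups sit on or next to the reacting atoms? In the substrate, C8 carries one hydrogen, and the product shows that hydrogen on C8 beside the new methyl group. C1, the ring neighbour of C8, carries a methyl group of its own and is bonded to the ring sulfur. The other carbon bonded to that sulfur carries the amide link to the fused ring system, and it stands two ring bonds from C8.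

How long is the ring bond in the two drawn molecules? The computation returns C1-C8 of length 1.36 Å in the path's first minimum, and a C1-C8 distance of 1.50 Å at the product end.

What do the two bonds look like at the transition state? The computed structure shows C8-C3 of length 2.16 Å in the transition structure, alongside a C1-C8 distance of 1.39 Å at the saddle point. For comparison, the same new bond shows a C8-C3 distance of 1.54 Å at the product end.

What is the barrier, then? For the energies, gas-phase free energy (298 K, 1 atm, low modes treated after Grimme) is meant, measured from the separated molecules. Both energies and geometries were produced by a neural network potential named OrbMol v2. The addition of C3 to C8 has a barrier of 21.1 kcal/mol. One initial conformer underlies the barrier.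

And where do the two sides stand against each other? The step comes out with a -1.2 kcal/mol reaction energy between the isolated, relaxed molecules of both sides. The potential imitates ωB97M-V with def2-TZVPD. To agree with DFT on similar steps, the energy of the separated reactants was raised by four tenths of a kcal/mol.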